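`O=S(=O)(c1ccccc1)[CH:8]=[N+:7]=[N-:3].CS[C:4]#[CH:6]`

Which bonds have to be made and broken to carry C8, N7 and N3 of the diazo compound and C4 and C6 of the alkyne through `O=S(=O)(c1ccccc1)[CH:8]=[N+:7]=[N-:3].CS[C:4]#[CH:6]>>CS[C:4]1=[CH:6][N:3]=[N:7][C@@H:8]1S(=O)(=O)c1ccccc1`?

As drawn, from left to right, this step is a 1,3-dipolar cycloaddition of a diazo compound to an alkyne.

Two bonds form: C8-C4 and N3-C6. Nothing is severed in the drawing. C8-N7 drops to a single bond. C4-C6, a triple bond in the alkyne, is a double bond in the product. N3-N7 stands as a double bond on both sides of the arrow as drawn.

What is the diazo compound? In `[N-:3]=[N+:7]=[CH:8]S(=O)(=O)c1ccccc1` the three atoms C8, N7 and N3 form a chain, with a double bond at each link. N7 carries the formal positive charge and N3 the formal negative charge. C8 bears one hydrogen and a phenylsulfonyl group, attached through its sulfur, and that sulfur also carries two oxygens and the phenyl ring.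

What is the alkyne? In `[CH:6]#[C:4]SC` the triple bond stands at the end of the molecule. C6 bears one hydrogen. C4 bears a methylthio group, attached through its sulfur.

Which ends meet? C8, the carbon end of the diazo chain, meets C4, the alkyne carbon that bears sulfur. N3, the nitrogen end, meets C6, the alkyne carbon that bears hydrogen. At the saddle point C8, N7, N3, C6 and C4 form a ring of five atoms.

What is new in the product `CS[C:4]1=[CH:6][N:3]=[N:7][C@@H:8]1S(=O)(=O)c1ccccc1`? It has a five-membered ring of three carbons and two adjacent nitrogens, and N3 and N7 carry no formal charge. C8 is now a saturated ring carbon and a stereocentre as drawn, bearing its hydrogen and the phenylsulfonyl group.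

Both barriers count from the separated molecules, at B3LYP-D3(BJ)/def2-SVP in the gas phase, with geometries and harmonic frequencies of that level; in this class two molecules meet at the saddle point. Vibrations keep half a quantum each even at absolute zero: the zero-point energy; its change on the way to the saddle point goes into the barrier. A correction of +0.8 kcal/mol leads from 9.8 kcal/mol in electronic energy to 10.6 kcal/mol with zero-point energy. 227 reactions counted for the class: a median correction of +0.8 kcal/mol, four in five between +0.5 kcal/mol and +1.2 kcal/mol. For a further reaction of the class: its electronic barrier plus 0.8 kcal/mol, margin 0.4 kcal/mol: enough in at least four of five counted reactions. Here: 10.6 kcal/mol by the sum, 10.6 kcal/mol by the calculation: 0.0 kcal/mol apart, inside the margin.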